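`N#CC[C:7]#[N+:4][S-:6].CC[C:2](C=O)=[CH2:5]`

A cyanomethyl group sits on C7, and an ethyl and a formyl group sit on C2, in the reaction `N#CC[C:7]#[N+:4][S-:6].CC[C:2](C=O)=[CH2:5]>>CC[C@:2]1(C=O)[C:7](CC#N)=[N:4][S:6][CH2:5]1`. The step drawn here, read from left to right, is a 1,3-dipolar cycloaddition of a nitrile sulfide to an alkene. In the nitrile sulfide, C7 carries the cyanomethyl group and a triple bond to N4; N4 bears a formal positive charge, and S6, bonded to N4 alone, bears a formal negative charge. The three atoms C7, N4 and S6 make up the dipole, with C7 and S6 as its two ends. The cyano group stands one methylene carbon away from C7 and takes no part in the bond changes. In the alkene, C2 and C5 share the double bond. C5 is a methylene end with two hydrogens, whereas C2 carries no hydrogen: the ethyl and formyl groups fill its two remaining positions. The formyl carbon is bonded directly to C2, and its carbon-oxygen double bond stays intact in the product. Two bonds form between the molecules: C7-C2 joins the carbon end of the dipole to the substituted alkene carbon, and S6-C5 joins the sulfur end to the methylene end. Within the molecules, C7-N4 drops from a triple to a double bond, and C2-C5 drops to a single bond. The new ring has five members: C2, C7, N4, S6 and C5. It carries no formal charges. C2 is now a quaternary carbon bearing the ethyl group, the formyl group, C7 and C5, and it is drawn with a defined configuration; C7 bears the cyanomethyl group and a double bond to N4. Gas phase, electronic energies, barriers from the complex of the two partners; the geometries come from B3LYP-D3(BJ)/def2-SVP. The two molecules first bind to a complex that lies 8.2 kcal/mol below them at M06-2X/def2-TZVP; from the separated molecules the saddle point stands at 2.7 kcal/mol: the barriers here count from the complex, where the climb starts. The barrier of this step: 10.9 kcal/mol at M06-2X/def2-TZVP; 9.8 kcal/mol at ωB97M-V/def2-TZVP; the move, -1.1 kcal/mol. The class's own record, 667 steps computed alike: a median move of -0.9 kcal/mol, eight of ten from -1.5 kcal/mol to -0.3 kcal/mol: this step lies inside that span. What to allow for on a next step of this class computed alike: 0.6 kcal/mol around the barrier at M06-2X/def2-TZVP with the class's median added, as in eight of ten or more of these steps. On this step itself 10.9 kcal/mol with the median added gives 10.0 kcal/mol, 0.2 kcal/mol from the 9.8 kcal/mol at ωB97M-V/def2-TZVP: within that allowance; without the median added the miss is 1.1 kcal/mol; this step is itself among the 667 steps counted.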